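I start with what is drawn. The reactant is `OC1OC(O)(O)C1O`, with labels `OC1(O)O[CH:5](O)[CH:9]1[OH:4]`. It holds a ring of four atoms: three carbons and one oxygen. C5 carries a hydroxyl group and is bonded to the ring oxygen. C9 is its neighbour in the ring and carries the hydroxyl group O4-H4. The third ring carbon bears two hydroxyl groups and sits between C9 and the ring oxygen. The product is `O=CC(O)(O)OCO`, an open chain.

Now the bonds. C5-C9 breaks, so the ring opens. O4-H4 breaks. C5-H4 forms, so the hydrogen ends on the carbon that has let go of C9. C9-O4 rises to a double bond, and C9 becomes an aldehyde carbon. The reacting atoms C5, C9, O4 and H4 form a ring of four atoms at the transition state.

What would one expect from the structures alone? The forecaster reasoned that the two oxygens on C5 would stabilise that carbon as the ring bond lengthens. It reasoned that this should let the carbon-carbon bond give way ahead of the hydrogen motion. The forecaster pictured a flattened stretch with separated charge after which the hydrogen would hop, so it expected two stages through one transition state. That transition state was expected to lie roughly midway. On the height, the forecaster argued that opening the small ring would reduce the cost. It thought that a hydrogen transfer across four centres would have poor overlap, and it expected the new carbonyl to help only somewhat.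

I commit to that picture and walk the path. Two conventions before I go. For energies, barriers are counted from the minimum at the reactant end of the path; unless something else is named they are given in electronic energy, in the gas phase, at B3LYP-D3(BJ)/def2-SVP. For the bonds, by bond order is meant the Wiberg bond order in the IAO basis.

I stop at the start of the stretch and look at where H4 sits and how long the ring bond is. In the calculation, 1% into the stretch of the path in which the bonds change, the electronic energy at B3LYP-D3(BJ)/def2-SVP in the gas phase stands at 30.4 kcal/mol above the minimum at the reactant end of the path; C5-H4 is 2.20 Å long (bond order 0.00), O4-H4 is 0.98 Å long (0.81), C5-C9 is 1.83 Å long (0.84).

Next I want the top. Where does it lie? On the path, the transition state comes at 32% of the stretch of the path in which the bonds change. The climb comes out as a barrier of 77.2 kcal/mol in electronic energy above the minimum at the reactant end of the path at B3LYP-D3(BJ)/def2-SVP in the gas phase. Single points on the same geometries give a barrier of 81.2 kcal/mol in electronic energy above the minimum at the reactant end of the path at ωB97M-V/def2-TZVP//B3LYP-D3(BJ)/def2-SVP in the gas phase. On the height, the blind forecast of 46.0 kcal/mol for the barrier in electronic energy above the minimum at the reactant end of the path at B3LYP-D3(BJ)/def2-SVP in the gas phase was 31.2 kcal/mol too low.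

How do the bonds stand relative to one another at the top? There, at the transition state, O4-H4 is further along than C5-H4, and at the transition state, C5-H4 is less advanced than C5-C9. As for position: the blind forecast that the transition state would be central holds: judged by how far the bond changes have come, the transition state is central.

I move on past the top and look again at the same three bonds, above all at which atom H4 now belongs to. 51% into the stretch of the path in which the bonds change, the electronic energy at B3LYP-D3(BJ)/def2-SVP in the gas phase stands at 58.5 kcal/mol above the minimum at the reactant end of the path; C5-H4 is 1.23 Å long (bond order 0.47), O4-H4 is 1.70 Å long (0.01), C5-C9 is 1.97 Å long (0.21).

Now the midpoints of the three changes, one at a time. For the hydroxyl bond, O4-H4 is half changed at 24% of the stretch of the path in which the bonds change. For the ring bond, C5-C9 is half changed at 31% of that stretch. For the new bond to hydrogen, C5-H4 is half changed at 50% of that stretch. By these midpoints, the guess that the carbon-carbon bond would give way ahead of the hydrogen motion does not hold for O4-H4, which is half changed first.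

The sequence question remains. The blind forecast that C5-C9 would change before C5-H4 along the path has the numbers leaning for it: they put C5-C9 ahead, though not by enough on every measure for a firm call.

Finally the shape of the path as a whole: the forecast that the path would run in two stages does not hold: the path has a single stage.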